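The forecaster had the drawn structures, the bonds that change, the level, the medium and the question; it had no energy, no length and no charge from the calculation. The reaction as drawn is `c1ccc([C:6]#[N+:7][S-:3])cc1.CCOC(=O)C[C:1]#[CH:4]>>CCOC(=O)C[c:1]1[c:6](-c2ccccc2)[n:7][s:3][cH:4]1`. As drawn, from left to right, this step is a 1,3-dipolar cycloaddition of a nitrile sulfide to an alkyne. Here partner A is `[S-:3][N+:7]#[C:6]c1ccccc1`, which bears S3, C6 and N7, and partner B is `[CH:4]#[C:1]CC(=O)OCC`, which bears C1 and C4.

Read the drawing the way you would read any pair of reagents. C6 carries the phenyl ring and is triply bonded to N7, and N7 carries S3, which is drawn with the negative charge. C1 carries the methylene group that leads to the ester, and C4 is the alkyne end with its one hydrogen. Two bonds form, C6-C1 and S3-C4. The product is a five-membered ring with a phenyl group and the ester side chain on it. Three things matter here: how high the climb is, how long the new bonds are at the top, and where on the path the top sits.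

The forecaster reasoned that closing this ring should release a great deal of energy, and that such a step should have its transition state on the early side of the path. The forecaster judged a nitrile sulfide to be a reactive dipole and an alkyne to be an indifferent partner for it. It reasoned that the barrier should come from weighing the one against the other. The forecaster pictured C6 and C1 at the separation of a forming single bond between such carbons. The forecaster pictured S3, a large and soft atom, standing farther off from C4. Both lengths should stand well beyond those of the finished bonds.

Now to the calculation. The setting, unless another is named: electronic energy, ωB97M-V/def2-TZVP//B3LYP-D3(BJ)/def2-SVP, the gas phase, with a barrier measured from the separated molecules. A first figure for the climb is a 6.0 kcal/mol barrier in electronic energy above the separated molecules at B3LYP-D3(BJ)/def2-SVP in the gas phase. The working figure is a 10.1 kcal/mol barrier in electronic energy above the separated molecules at ωB97M-V/def2-TZVP//B3LYP-D3(BJ)/def2-SVP in the gas phase. The blind forecast of 16.0 kcal/mol for the barrier in electronic energy above the separated molecules at ωB97M-V/def2-TZVP//B3LYP-D3(BJ)/def2-SVP in the gas phase was 5.9 kcal/mol too high. For the step as a whole the calculation has a reaction energy of -87.8 kcal/mol in electronic energy between the separate, relaxed molecules of the two sides at ωB97M-V/def2-TZVP//B3LYP-D3(BJ)/def2-SVP in the gas phase.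

What does it take to bring the two molecules to the top of that climb? The electronic distortion energy of partner A at B3LYP-D3(BJ)/def2-SVP in the gas phase, 14.6 kcal/mol, is larger than that of partner B, 10.0 kcal/mol. For the pair in that shape the computed figure is an electronic interaction energy of -18.7 kcal/mol between the two distorted partners at the transition state at B3LYP-D3(BJ)/def2-SVP in the gas phase. The frontier orbitals come next, and the gap from the HOMO of partner A to the LUMO of partner B at B3LYP-D3(BJ)/def2-SVP, 5.8 eV, is larger than the gap from the HOMO of partner B to the LUMO of partner A at B3LYP-D3(BJ)/def2-SVP, 5.3 eV.

Now the geometry, one new bond at a time. Take the carbon-carbon bond. The path ends with C6-C1 at 1.45 Å at the product end of the path, and the optimised saddle point has C6-C1 at 2.34 Å at the transition state. The forecast of 2.25 Å for C6-C1 was 0.09 Å too short, which counts as a hit. On the sulfur side, the path ends with S3-C4 at 1.72 Å at the product end of the path, and the same saddle point has S3-C4 at 2.64 Å at the transition state. The forecast of 2.55 Å for S3-C4 was 0.09 Å too short, which counts as a hit.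

Lengths are one measure, and electrons are another. Charges are IAO charges and bond orders are Wiberg bond orders in the IAO basis, at B3LYP-D3(BJ)/def2-SVP. Across the pair, partner A has given up 0.06 e of charge at the transition state, and partner B has taken up 0.06 e of charge at the transition state. In the new bonds the saddle point has C6-C1 with a bond order of 0.23 at the transition state and S3-C4 with a bond order of 0.26. The old multiple bonds stand at C6-N7 with a bond order of 2.17 and C1-C4 with a bond order of 2.59. Counted as progress, C6-C1 has made 19% of its change in bond order, and S3-C4 has made 21% of its change in bond order. On average the two forming bonds stand at 20% of their change in bond order. Comparing the two, at the transition state, S3-C4 and C6-C1 are about equally far along. The energy profile is plain as well: the path has a single stage. As for where the saddle point stands, the blind forecast that the transition state would be early holds: this is an early transition state.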